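Start with the groups. In `C[C:4]1=[CH:9][C@@H:7]2[O:3][C:5](=O)[C@H:1]1[C:6](C)=[C:8]2C>>C[c:4]1[cH:9][cH:7][c:8](C)[c:6](C)[cH:1]1.O=[C:5]=[O:3]`, C1 and C7 each carry one hydrogen. Both ring neighbours of C1, C4 and C6, carry a methyl group. C7 has one methyl-bearing neighbour, C8, and its other ring neighbour, C9, carries a hydrogen. C5 is a carbonyl carbon, bonded to C1 and to O3, and O3 is bonded to C7. The reactant is a lactone: a carbon ring C1, C4, C9, C7, C8, C6 with double bonds at C4-C9 and C6-C8, and between C1 and C7 a link made of C5 and O3. The other side of the arrow has two molecules, a trimethylbenzene and carbon dioxide. Two bonds break and none forms: C1-C5 breaks and C7-O3 breaks, and the link leaves the ring. O3-C5 rises to a double bond, giving C5 two double bonds to oxygen in carbon dioxide. Around the ring, C1-C4, C1-C6, C9-C7 and C7-C8 gain double-bond character, and the ring carbons end as a benzene ring.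

47 reactions that we have computed ourselves make up a card (the numbers of one class's reactions, counted together) of this reaction's class: each is, as drawn, a retro-Diels-Alder loss of carbon dioxide from the bicyclic adduct of a 2-pyrone and an alkyne; these reactions all start from the adduct of 2-pyrone, or a 2-pyrone with one group at position 3, 4, 5 or 6, and a disubstituted alkyne; in all they have 11 to 15 non-hydrogen atoms. Electronic energies throughout, at ωB97M-V/def2-TZVP//B3LYP-D3(BJ)/def2-SVP in the gas phase; barriers are measured from the minimum at the reactant end of the path. 19.2 kcal/mol is the card's median barrier, and 16.9 kcal/mol to 21.3 kcal/mol holds eight of ten of its barriers. As an estimate for a member left out, the median of the others has a mean absolute error of 1.9 kcal/mol; for 68% of the members it lies within two kcal/mol. Estimated from the other members alone, this reaction's barrier is 19.3 kcal/mol. For this reaction the calculation gives a barrier of 19.2 kcal/mol. This reaction's barrier falls inside the span of eight of ten of the card's barriers. The estimate is 0.1 kcal/mol too high; this miss is smaller than the card's mean error, 1.9 kcal/mol. At the saddle point, in eight of ten of the card's reactions C1-C5 measures between 1.67 Å and 1.81 Å; the card's estimate is 1.74 Å, the calculated length 1.71 Å; in eight of ten of the card's reactions C7-O3 measures between 1.88 Å and 1.96 Å; the card's estimate is 1.93 Å, the calculated length 1.96 Å.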